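`C[C:8](=O)[O:3]/[C:4](C)=[C:5](/Br)[C:9](C(F)(F)F)=[O:1]>>C[C:8](=O)[O:1]/[C:9](C(F)(F)F)=[C:5](/Br)[C:4](C)=[O:3]`

`C[C:8](=O)[O:3]/[C:4](C)=[C:5](/F)[C:9](C(F)(F)F)=[O:1]>>C[C:8](=O)[O:1]/[C:9](C(F)(F)F)=[C:5](/F)[C:4](C)=[O:3]`

Read from left to right, both reactions drawn here are of one class: each is a 1,5-shift of an acyl group between the two oxygens of an enol ester of a 1,3-dicarbonyl compound.

The single change between the two structures is the group on C5: bromine in the bromo member, fluorine in the fluoro member. Each reactant is an enol acetate. The acetyl carbon C8 is bonded to O3, and O3 sits on C4, which also carries a methyl group and is double-bonded to C5. C5 is bonded to C9, a ketone carbon with the carbonyl oxygen O1 and a trifluoromethyl group. In both reactions the O1-C8 bond forms and the O3-C8 bond breaks, so the acetyl group passes from O3 to O1. In the drawn structures, C9-C5 rises to a double bond and C4-O3 rises to a double bond, while O1-C9 drops to a single bond and C5-C4 drops to a single bond. C5 is the middle atom of the chain O1, C9, C5, C4, O3; it forms and breaks no bond, and its bonds to C9 and C4 are both among those that change order. Each product is again an enol acetate, with the acetyl group on O1, the trifluoromethyl group on C9, and C4 as a methyl ketone carbon with the carbonyl oxygen O3.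

The geometries come from the gas phase for both media; two barriers that lie 1.0 kcal/mol or less apart count as too close to call; a barrier means, for both members, the height above the reactant at its lowest located minimum; all barriers here are electronic energies from one level, B3LYP-D3(BJ)/def2-SVP. In the gas phase the barrier is 13.4 kcal/mol for the bromo member and 15.7 kcal/mol for the fluoro member; the bromo member's is the lower by 2.3 kcal/mol. For the bromo member the barrier in a conductor-like polarizable continuum model of acetonitrile is 14.4 kcal/mol, for the fluoro member it is 16.1 kcal/mol, a gap of 1.7 kcal/mol with the bromo member as the lower. With the change of medium the bromo member's barrier moves by +1.0 kcal/mol and the fluoro member's by +0.4 kcal/mol; the gap, the fluoro member's barrier less the bromo member's, goes from +2.3 kcal/mol to +1.7 kcal/mol: a move of 0.6 kcal/mol. Across 311 counted pairs of 235 reactions in this class, the same change of medium moves a barrier by 0.5 kcal/mol in the median and a pair's gap by 0.3 kcal/mol, sizes without sign; eight of ten gaps move by 0.8 kcal/mol or less; among the 175 pairs with a called gap in the gas phase the order is the same in the conductor-like model of acetonitrile for 149, the other way round for none and too close to call for 26; this pair is among those counted. For a further pair of this class, the gap in the conductor-like model of acetonitrile is usually found within 0.8 kcal/mol of the gap in the gas phase; a barrier by itself moves by 0.5 kcal/mol in the median, more than a gap (0.3 kcal/mol) but less than twice as far; the 0.8 kcal/mol comes from the spread of the gaps' moves and says nothing of the error of the continuum model. With 0.6 kcal/mol, the move of this pair's gap lies within the allowance of 0.8 kcal/mol; and the order stands: the lower barrier is the bromo member's in the gas phase and in the conductor-like model of acetonitrile.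

How often such an estimate holds was counted on some computed cases of the class; for further cases it may hold less often.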